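`Br[C:7]#[N+:5][O-:9].O=C1CCC[CH:1]=[C:4]1Cl`

Two bonds have to be made in this cycloaddition, C7-C1 and O9-C4, and none has to be broken outright. The partners are the bromonitrile oxide `Br[C:7]#[N+:5][O-:9]` and the chlorinated cyclohexenone `O=C1CCC[CH:1]=[C:4]1Cl`. In the nitrile oxide, C7 carries the bromine and is joined to N5, which in turn bears O9 with its formal negative charge. In the enone, C1 is the ring carbon with a hydrogen, and C4 is its neighbour, which carries the chlorine and stands next to the carbonyl carbon. The product `O=C1CCC[C@H:1]2[C:7](Br)=[N:5][O:9][C@@:4]12Cl` has a new ring of five atoms fused to the six-membered carbocycle. As drawn, C7-N5 drops to a double bond and C1-C4 drops to a single bond. At the transition state the reacting atoms C1, C4, O9, N5 and C7 form a ring of five atoms.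

The drawn structures leave several matters open. Where along the path does the transition state lie? How high is it? Do the two new bonds change together or one after the other?

Two conventions are needed for what comes next. On energies, unless something else is named, an energy here is an electronic energy at B3LYP-D3(BJ)/def2-SVP in the gas phase, and a barrier is counted from the complex of the two partners. On bonding, by bond order is meant the Wiberg bond order in the IAO basis.

The place to begin is the reactant end of the path, where the quantities of interest are the two distances between the partners, from C7 to C1 and from O9 to C4. In the calculation, at 1% of the stretch of the path in which the bonds change the electronic energy at B3LYP-D3(BJ)/def2-SVP in the gas phase is 10.8 kcal/mol above the complex of the two partners, with C7-C1 at 2.50 Å (bond order 0.07), O9-C4 at 2.69 Å (0.03).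

The next thing to locate is the top of the profile. According to the computed path, the transition state lies at 25% of the stretch of the path in which the bonds change. The climb to that point comes out as a barrier of 15.8 kcal/mol in electronic energy above the complex of the two partners at B3LYP-D3(BJ)/def2-SVP in the gas phase. A single-point evaluation on the same geometry yields a barrier of 19.4 kcal/mol in electronic energy above the complex of the two partners at ωB97M-V/def2-TZVP//B3LYP-D3(BJ)/def2-SVP in the gas phase.

There remains the question of sequence, which the drawn product cannot settle, since it shows only that both bonds exist at the end. The carbon-carbon contact and the oxygen-carbon contact involve different atoms of the enone, one bearing hydrogen and the other bearing chlorine. Which of them has moved on when the other has yet to do so? Followed through the bond orders, along the path C7-C1 changes before O9-C4.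

What is left to inspect is the product end, where the five-membered ring is closing and the same two distances can be read again. There at 97% of the stretch of the path in which the bonds change the electronic energy at B3LYP-D3(BJ)/def2-SVP in the gas phase is 26.4 kcal/mol below the complex of the two partners, with C7-C1 at 1.54 Å (bond order 0.97), O9-C4 at 1.57 Å (0.85).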